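`C[C:4](=O)[O:9]/[CH:1]=[CH:7]\[CH:5]=[N:6]\c1ccc(C#N)cc1>>C[C:4](=O)[N:6](c1ccc(C#N)cc1)/[CH:5]=[CH:7]\[CH:1]=[O:9]`

`C[C:4](=O)[O:9]/[CH:1]=[CH:7]\[CH:5]=[N:6]\Cc1ccccc1>>C[C:4](=O)[N:6](Cc1ccccc1)/[CH:5]=[CH:7]\[CH:1]=[O:9]`

The pair shown is made of two reactions of a single class: each time, from left to right as drawn, a 1,5-shift of an acyl group from oxygen to nitrogen.

Both reactions are built on the same five-atom chain, O9, C1, C7, C5 and N6, with an acetyl group on O9 at one end and the varied group on N6 at the other. On the left-hand side of each reaction stands one molecule that a synthetic chemist reads as an enol ester and an imine in a single chain: C4, the acetyl carbonyl carbon, is bonded to O9, O9 to C1, C1 is double-bonded to C7, C7 is joined to C5, and C5 is double-bonded to N6. On the right-hand side stands one molecule again, with an amide at one end of the chain and an aldehyde at the other, C1 being the aldehyde carbon. The right-hand side has a new bond, N6-C4. O9-C4 is lost. C1-O9 rises to a double bond, C5-C7 rises to a double bond, N6-C5 drops to a single bond and C7-C1 drops to a single bond.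

The one group that differs stands on N6, on both sides. In the 4-cyanophenyl member, N6 is bonded directly to a ring carbon, and the cyano group sits at the opposite ring position. In the benzyl member, N6 is bonded to a methylene carbon, which carries a phenyl ring one carbon away from N6. On the left-hand side this group shares N6 with C5 alone; on the right-hand side it shares N6 with C4 and C5.

The reaction energies compared are electronic ones, for the gas phase; either member's reaction energy is a difference between the reactant and the product, each at its lowest located minimum: right-hand side less left-hand side; the four numbers rest on the structures optimised at B3LYP-D3(BJ)/def2-SVP; lower means further towards the negative; at 1.0 kcal/mol or less apart, two reaction energies are too close to call.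

The reaction energies at B3LYP/def2-SVP are 3.2 kcal/mol (the 4-cyanophenyl member) and -2.1 kcal/mol (the benzyl member), so that the benzyl member lies 5.3 kcal/mol lower.

At B3LYP-D3(BJ)/def2-SVP, -2.4 kcal/mol is computed as the reaction energy of the 4-cyanophenyl member, -8.5 kcal/mol as that of the benzyl member; the difference comes to 6.1 kcal/mol, and the lower value belongs to the benzyl member.

The difference, the benzyl member's reaction energy less the 4-cyanophenyl member's, is itself a reaction energy: that of a formal exchange, the benzyl member's reaction run forwards and the 4-cyanophenyl member's run backwards.

As the level changes, the 4-cyanophenyl member's reaction energy shifts by -5.6 kcal/mol, the benzyl member's by -6.4 kcal/mol; with its sign, the difference is -5.3 kcal/mol before and -6.1 kcal/mol after the change, 0.8 kcal/mol apart.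

In this class, where 171 pairs of 150 reactions are counted, signs aside, the median is 2.9 kcal/mol for a reaction energy's shift and 0.6 kcal/mol for a difference's change, and 2.2 kcal/mol bounds the change in eight pairs out of ten; 112 pairs can be ranked at B3LYP/def2-SVP, and at B3LYP-D3(BJ)/def2-SVP the ranking is unchanged in 101, reversed in none and lost, as too close, in 11; this pair is one of the pairs counted for the class.

For one more pair from the class, carry the difference at B3LYP/def2-SVP over unchanged; eight times out of ten the difference at B3LYP-D3(BJ)/def2-SVP lies within 2.2 kcal/mol of that; the ranking is kept in 101 of 112 ranked pairs; one reaction energy alone shifts by 2.9 kcal/mol in the median, at least double the 0.6 kcal/mol of a difference; the 2.2 kcal/mol reflects how the differences scatter, not how accurate either level is.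

This pair's own difference changes by 0.8 kcal/mol between the two settings, within the rule's 2.2 kcal/mol; at B3LYP/def2-SVP as at B3LYP-D3(BJ)/def2-SVP, the lower reaction energy belongs to the benzyl member.

How often such an estimate holds was counted on some computed cases of the class; for further cases it may hold less often.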